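At first sight of `c1c(N/N=C/c2[c:6](c(cc(Cl)c2)Cl)[O-:9])cccc1.[Br:7][CH2:2]c1ccc(F)cc1>>Clc1cc(Cl)cc(/C=N/Nc2ccccc2)[c:6]1[O:9][CH2:2]c1ccc(F)cc1.[Br-:7]`, the forecaster pictured O9 attacking C2 from the side opposite Br7. The step is a displacement of halide from an alkyl halide by an aryloxide. Two bonds change as drawn: O9-C2 forms and C2-Br7 breaks. In the substrate, O9 bears the negative charge and sits on the ring carbon C6. In the fluorobenzyl bromide, C2 is the methylene carbon, joined to the ring and to Br7.

What has to be known before any estimate can be made? The first question is how willing O9 is to attack. The forecaster reasoned that the charge on O9 would be spread into the ring and drawn off by the two chloro groups. It concluded that O9 should be a rather poor nucleophile for an anion, and that the barrier should be larger than for a simple alkoxide. What might help the attack? The ring should stabilise the transition state through overlap with C2, and bromide should be a good leaving group. The para fluoro group should have little net effect. The forecaster also reasoned that the barrier would include the loss of the attraction holding the anion against the benzyl bromide.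

And what of the shape of the transition state? The forecaster argued that forming the strong carbon-oxygen bond should supply a moderate driving force. It inferred that a weak nucleophile and such a driving force should give a fairly balanced transition state. C2-Br7 would then be stretched, and O9-C2 should be well beyond its final length.

Each of these claims needs a number, and the height of the barrier comes first. The source of both energies and geometries is the neural network potential OrbMol v2. The measure is gas-phase electronic energy, from the complex of both partners, unless noted. The calculation puts the step at a 14.9 kcal/mol barrier. The blind forecast of 13.0 kcal/mol for the barrier was 1.9 kcal/mol too low. The path was traced from one starting conformer.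

How do the three reacting atoms lie at the saddle point? The optimised structure has O9-C2-Br7 at 165° at the transition state.

How far have the bonds changed in that structure? GFN2-xTB gave the Wiberg bond orders and the charges. The saddle point carries O9-C2 with a bond order of 0.28 in the transition structure and C2-Br7 with a bond order of 0.47. Beside them stands O9-C6 with a bond order of 1.34.

Bond orders leave the distances open, so those must be asked for separately. What of C2-Br7? The computation finds a C2-Br7 distance of 1.98 Å at the path's start and C2-Br7 at 2.51 Å in the transition state. The guess of 2.40 Å for C2-Br7 was 0.11 Å too short.

One distance remains to be checked, that of the new bond. The geometries offer O9-C2 at 1.45 Å at the path's product end and O9-C2 at 2.04 Å at the transition state. The guess of 2.03 Å for O9-C2 turned out 0.01 Å too short. The potential was fitted to ωB97M-V with def2-TZVPD.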